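Start with the groups on the reacting atoms in `C/[N:4]=[C:9](\C)[O:1][c:6]1ccc(F)cc1>>C[N:4]([C:9](C)=[O:1])[c:6]1ccc(F)cc1`. In the starting molecule, N4 carries a methyl group, C9 carries another, and a double bond joins these two atoms. C9 also holds O1, and O1 links it to C6, a carbon of a benzene ring. A fluorine sits on the ring carbon opposite C6, and the two ring carbons beside C6 bear hydrogen. Read along the chain, the reacting atoms run N4, C9, O1, C6 in a row, so two atoms stand between C6 and N4 on the left of the arrow. One molecule goes in with no partner, and one comes out with the same atoms, an isomer of the first. C6-O1 breaks and C6-N4 forms, which carries the ring across from oxygen to nitrogen. With the ring gone from it, O1 is bonded to C9 alone: O1-C9 rises to a double bond, and C9-N4 drops to a single bond. The product is an amide, in which C9 bears a carbonyl oxygen and N4 bears its methyl group, C9 and the ring.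

We have computed 54 reactions of this reaction's class ourselves and counted them into a card (the numbers of one class's reactions, counted together); as drawn, each of them is a Chapman rearrangement; without exception they start from an imidate with an aromatic ring on its oxygen and a carbon group on its nitrogen. Measured from the minimum at the reactant end of the path, every barrier here is an electronic energy at ωB97M-V/def2-TZVP//B3LYP-D3(BJ)/def2-SVP in the gas phase. The card's barriers have a median of 44.4 kcal/mol; eight of ten lie between 39.5 kcal/mol and 46.8 kcal/mol. The card checks itself: one member is left out and estimated by the median of the rest, and so each in turn; the mean miss is 2.8 kcal/mol, and for 39% of the members the estimate comes within two kcal/mol. The other members' median gives this reaction 44.4 kcal/mol. 42.7 kcal/mol is the barrier from this reaction's own calculation. That lies inside the span of the card's middle eight tenths. Estimate and calculation lie 1.7 kcal/mol apart, the estimate too high; on the mean the card errs by 2.8 kcal/mol, so this miss is the smaller. At the saddle point, C6-N4: between 1.80 Å and 1.93 Å in eight of ten of the card's reactions, 1.89 Å by the card's estimate, 1.84 Å in the calculation; C6-O1: between 1.68 Å and 1.82 Å in eight of ten of the card's reactions, 1.78 Å by the card's estimate, 1.72 Å in the calculation.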